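`CS/[CH:5]=[CH:8]/[CH:4]=[CH2:2].N#Cc1cccc([CH:3]=[O:1])c1`

On the board we have a methylthio group sitting on C5, at one end of the four-carbon chain C5, C8, C4, C2, and a methylene end at C2. The other molecule is an aldehyde: C3 bears O1 and an aryl ring, and that ring carries a cyano group meta to the aldehyde. We write the whole step out: `CS/[CH:5]=[CH:8]/[CH:4]=[CH2:2].N#Cc1cccc([CH:3]=[O:1])c1>>CS[C@@H:5]1[CH:8]=[CH:4][CH2:2][O:1][C@@H:3]1c1cccc(C#N)c1`. Reading across, C5-C3 forms and C2-O1 forms, which closes a six-membered ring containing O1. C8-C4 rises to a double bond, C5-C8 and C4-C2 each drop to a single bond, and C3-O1 drops to a single bond.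

The step drawn here, read from left to right, is a hetero-Diels-Alder reaction of a diene with a heterodienophile.

The forecaster reasoned that the methylthio group raised the diene's filled orbital, and it reasoned that the cyano group lowered the aldehyde's empty orbital. The forecaster argued that a group on C5 would concentrate nucleophilic character at C2. That end should prefer the carbonyl carbon over O1, so the forecaster judged this orientation the less natural one. Charge transfer should then help less than in the opposite orientation. The forecaster assumed that this mismatch would push the barrier toward the upper end of the range for uncatalysed additions of aldehydes to dienes. For the overall energy, the forecaster pictured two pi bonds traded for two sigma bonds. It thought the carbonyl pi bond less rewarding to give up than an all-carbon one, and it expected lost conjugation in both partners to trim the gain. The forecaster still expected a release of energy on balance.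

How high is the climb? What follows is electronic energy at ωB97M-V/def2-TZVP on geometries from B3LYP-D3(BJ)/def2-SVP in the gas phase, with each barrier counted from the separated molecules, wherever nothing else is named. We start from a barrier of 23.1 kcal/mol at ωB97M-V/def2-TZVP//B3LYP-D3(BJ)/def2-SVP in the gas phase, in electronic energy, above the separated molecules. On the height of this climb: the blind forecast of 30.0 kcal/mol for the barrier in electronic energy above the separated molecules at ωB97M-V/def2-TZVP//B3LYP-D3(BJ)/def2-SVP in the gas phase proved 6.9 kcal/mol too high.

Now we walk through the kinds of energy for this same saddle point. The first stop is a barrier of 25.4 kcal/mol at ωB97M-V/def2-TZVP//B3LYP-D3(BJ)/def2-SVP in the gas phase, in electronic energy with zero-point energy, above the separated molecules. The next stop is a barrier of 24.3 kcal/mol at ωB97M-V/def2-TZVP//B3LYP-D3(BJ)/def2-SVP in the gas phase, in enthalpy, above the separated molecules. Then we reach a barrier of 40.2 kcal/mol at ωB97M-V/def2-TZVP//B3LYP-D3(BJ)/def2-SVP in the gas phase, in free energy (harmonic, 1 atm), above the separated molecules. Beside it stands a barrier of 40.7 kcal/mol at ωB97M-V/def2-TZVP//B3LYP-D3(BJ)/def2-SVP in the gas phase, in free energy (low modes after Grimme, 1 atm), above the separated molecules.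

The standard state of a free energy fixes the reference concentration at which every dissolved species is counted.

On that footing we have a barrier of 38.3 kcal/mol at ωB97M-V/def2-TZVP//B3LYP-D3(BJ)/def2-SVP in the gas phase, in free energy (harmonic, 1 M), above the separated molecules. Its companion is a barrier of 38.8 kcal/mol at ωB97M-V/def2-TZVP//B3LYP-D3(BJ)/def2-SVP in the gas phase, in free energy (low modes after Grimme, 1 M), above the separated molecules.

Now we keep the geometries and change the method. On the geometries optimised at B3LYP-D3(BJ)/def2-SVP, the saddle point's and those of the minima on both sides, the barrier in electronic energy above the separated molecules in the gas phase comes to 15.5 kcal/mol at B3LYP-D3(BJ)/def2-SVP, 20.1 kcal/mol at B3LYP-D3(BJ)/def2-TZVP, 20.6 kcal/mol at ωB97X-D/def2-SVP and 23.1 kcal/mol at ωB97M-V/def2-TZVP. We can also take the shifts singly: with B3LYP-D3(BJ)/def2-SVP as the reference, B3LYP-D3(BJ)/def2-TZVP//B3LYP-D3(BJ)/def2-SVP gives a barrier, counted from the separated molecules, that is 4.6 kcal/mol higher, in electronic energy in the gas phase. Then, with B3LYP-D3(BJ)/def2-SVP as the reference, ωB97X-D/def2-SVP//B3LYP-D3(BJ)/def2-SVP gives a barrier, counted from the separated molecules, that is 5.1 kcal/mol higher, in electronic energy in the gas phase.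

Where does the step lead? The path has a -6.3 kcal/mol reaction energy at B3LYP-D3(BJ)/def2-SVP in the gas phase, in electronic energy, between the minima at the two ends of the path. It also has a -10.6 kcal/mol reaction energy at ωB97M-V/def2-TZVP//B3LYP-D3(BJ)/def2-SVP in the gas phase, in electronic energy, between the minima at the two ends of the path. The step has a -24.7 kcal/mol reaction energy at ωB97M-V/def2-TZVP//B3LYP-D3(BJ)/def2-SVP in the gas phase, in electronic energy, between the separate, relaxed molecules of the two sides. The blind forecast of -17.0 kcal/mol for the reaction energy in electronic energy between the separate, relaxed molecules of the two sides at ωB97M-V/def2-TZVP//B3LYP-D3(BJ)/def2-SVP in the gas phase proved 7.7 kcal/mol too high.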